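Start with the groups on and next to the reacting atoms, as drawn: `CCO[C:6]1=[C:2](C(F)(F)F)[N:3](C)[C:9](=[O:7])[C:1]1=O>>CCO[C:6](/[C:2](C(F)(F)F)=[N:3]/C)=[C:1]=O.[C-:9]#[O+:7]`. As drawn, from left to right, this step is a loss of carbon monoxide from a pyrrole-2,3-dione to an imidoylketene.

The ring of the reactant has five atoms: N3 and the four carbons C2, C6, C1 and C9. N3 carries a methyl group and is bonded to C2 and C9. C2 carries the trifluoromethyl group, C6 carries the ethoxy group, and a double bond joins C6 to C2. C9 is a carbonyl carbon, with O7 as its oxygen. C1 is the other carbonyl carbon, and it is bonded to C9 and C6, which puts the two carbonyl groups side by side in the ring.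

Two bonds break, N3-C9 and C9-C1, and these are the two ring bonds of C9. C9 and O7 leave as `[C-:9]#[O+:7]`, drawn with a triple bond between them, a formal negative charge on C9 and a formal positive charge on O7. What remains is the open chain `CCO[C:6](=[C:1]=O)/[C:2](=[N:3]/C)C(F)(F)F`. In that chain, N3-C2 rises to a double bond, which makes C2 an imine carbon with the methyl-bearing N3 as its partner. C6-C2 drops to a single bond. C1-C6 rises to a double bond, and C1 ends up bonded to C6 and to its oxygen alone, the ketene end of the molecule. C6, the inner carbon of that end, carries the ethoxy group and the imine carbon C2.

A solvent model enters by single points alone, on the geometries optimised in the gas phase; every barrier is taken from the reactant at its lowest located minimum; all barriers rest on electronic energies from B3LYP-D3(BJ)/def2-SVP. This step has a barrier of 52.9 kcal/mol in the gas phase and one of 54.8 kcal/mol in a conductor-like polarizable continuum model of toluene, and the shift is +1.9 kcal/mol. Across the 245 steps counted in this class, eight of ten shifts lie from +2.1 kcal/mol to +3.2 kcal/mol, around a median of +2.8 kcal/mol; this step, itself counted, lies below that span. When a further step of the class is taken up, the class's rule gives that step's barrier in the conductor-like model of toluene as the one in the gas phase plus 2.8 kcal/mol; the margin that goes with the estimate is 0.7 kcal/mol (so far does the span reach from its median); no error of a continuum model is in that margin, only the spread of the shift. This step's barrier by the rule is 52.9 kcal/mol plus 2.8 kcal/mol, which is 55.7 kcal/mol; in the conductor-like model of toluene the calculation finds 54.8 kcal/mol; the two lie 0.9 kcal/mol apart, outside the margin; with nothing added the gap would be 1.9 kcal/mol.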